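Which bonds have to be made and broken in `COC[C:3]#[CH:5].C[S:9][OH:2]>>COC[C:3](=[CH2:5])[S@@:9](C)=[O:2]`? Reading the two sides, C5-H2 and C3-S9 are new bonds and O2-H2 breaks, while C5-C3, drawn triple on the left, is drawn double on the right, and S9-O2 goes from single to double. C3 is the alkyne carbon that carries the methoxymethyl chain, and C5 is the terminal carbon with its own hydrogen. S9 bears a methyl group and O2, and O2 bears H2. On the right S9 stands on C3 with its methyl group and O2 still attached, and the former H2 stands on C5, so the terminal carbon has become a methylene end with two hydrogens. The step drawn here, read from left to right, is a syn addition of a sulfenic acid to an alkyne over five centres, giving the vinyl sulfoxide.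

What has to be known before a barrier means anything? To begin with, where the structures come from. The saddle point and the minima on both sides were optimised at B3LYP-D3(BJ)/def2-SVP, and each further level in this text is a single point on those structures. For what comes next, here the level is B3LYP-D3(BJ)/def2-SVP in the gas phase, energies are told in electronic energy and a barrier is measured from the separated molecules, save where something else is named.

How high is the saddle point, then? The calculation gives a barrier of 6.1 kcal/mol in electronic energy above the separated molecules at B3LYP-D3(BJ)/def2-SVP in the gas phase. And what separates the two sides? Between them lies a -29.5 kcal/mol reaction energy in electronic energy between the separate, relaxed molecules of the two sides at B3LYP-D3(BJ)/def2-SVP in the gas phase.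

Those two numbers belong to one level and to that level alone. A careful reader wants each of them again from the other levels, and three are available. Each one faces the same three questions: what barrier, what shift, what reaction energy?

The next level in line brings a barrier of 12.5 kcal/mol in electronic energy above the separated molecules at M06-2X/def2-TZVP//B3LYP-D3(BJ)/def2-SVP in the gas phase. How far is that from the starting figure? In electronic energy in the gas phase, the change from B3LYP-D3(BJ)/def2-SVP to M06-2X/def2-TZVP//B3LYP-D3(BJ)/def2-SVP raises the barrier, counted from the separated molecules, by 6.4 kcal/mol. And the two sides on those structures? They are separated by a -30.4 kcal/mol reaction energy in electronic energy between the separate, relaxed molecules of the two sides at M06-2X/def2-TZVP//B3LYP-D3(BJ)/def2-SVP in the gas phase.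

The same questions go to the second single point, which assigns a barrier of 4.1 kcal/mol in electronic energy above the separated molecules at PBE0-D3(BJ)/def2-TZVP//B3LYP-D3(BJ)/def2-SVP in the gas phase. What is the shift this time? In electronic energy in the gas phase, the change from B3LYP-D3(BJ)/def2-SVP to PBE0-D3(BJ)/def2-TZVP//B3LYP-D3(BJ)/def2-SVP lowers the barrier, counted from the separated molecules, by 2.0 kcal/mol. What of the two sides? Here the figure is a -39.5 kcal/mol reaction energy in electronic energy between the separate, relaxed molecules of the two sides at PBE0-D3(BJ)/def2-TZVP//B3LYP-D3(BJ)/def2-SVP in the gas phase.

One level remains, and it yields a barrier of 12.0 kcal/mol in electronic energy above the separated molecules at ωB97M-V/def2-TZVP//B3LYP-D3(BJ)/def2-SVP in the gas phase. Measured against the geometry's own level, what is the shift? In electronic energy in the gas phase, the change from B3LYP-D3(BJ)/def2-SVP to ωB97M-V/def2-TZVP//B3LYP-D3(BJ)/def2-SVP raises the barrier, counted from the separated molecules, by 5.9 kcal/mol. The last thing to ask for is the energy between the two sides, and the calculation places it at a -33.1 kcal/mol reaction energy in electronic energy between the separate, relaxed molecules of the two sides at ωB97M-V/def2-TZVP//B3LYP-D3(BJ)/def2-SVP in the gas phase.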